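`[CH2:1]=[N+:3]=[N-:7].CO/[CH:2]=[CH:4]/C>>CO[C@@H:2]1[CH2:1][N:3]=[N:7][C@H:4]1C`

`[CH2:1]=[N+:3]=[N-:7].C/[CH:2]=[CH:4]/C>>C[C@H:2]1[CH2:1][N:3]=[N:7][C@@H:4]1C`

The two reactions shown share their class: either one, taken from left to right as drawn, is a 1,3-dipolar cycloaddition of a diazo compound to an alkene.

One group is swapped between the two drawings: the methoxy member carries a methoxy group on C2 where the methyl member carries a methyl group. The left-hand side of each reaction holds two molecules: the diazo compound, with C1, N3 and N7 in a chain, and the alkene, with its double bond between C2 and C4. The right-hand side holds one molecule, a ring of five atoms: C1, C2, C4, N7 and N3. Reading across, I count two new bonds in both members, C1-C2 and N7-C4. C1-N3 drops to a single bond, and so does C2-C4; no bond is lost outright. The swapped group stands on C2 on both sides, so it sits right on an atom that takes a new bond: an alkene carbon on the left, a ring carbon on the right.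

The four reaction energies are electronic energies, computed for the gas phase; the structures of reactants and products were optimised once, at B3LYP-D3(BJ)/def2-SVP, and both levels use them; for both members the reaction energy is taken between the separate, relaxed molecules of the two sides, right-hand side less left-hand side; lower means more negative or less positive, and a lower member is named only where the two differ by more than 1.0 kcal/mol.

The methoxy member has a reaction energy of -29.8 kcal/mol at B3LYP-D3(BJ)/def2-SVP, the methyl member one of -33.0 kcal/mol; the difference comes to 3.2 kcal/mol, and the lower value belongs to the methyl member.

At B3LYP-D3(BJ)/def2-TZVP the methoxy member shows a reaction energy of -26.9 kcal/mol, the methyl member one of -29.3 kcal/mol: the methyl member is lower in reaction energy by 2.4 kcal/mol.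

The difference, the methyl member's reaction energy less the methoxy member's, is what a formal exchange would cost or give: the methyl member's reaction forwards together with the methoxy member's backwards.

The step from B3LYP-D3(BJ)/def2-SVP to B3LYP-D3(BJ)/def2-TZVP changes the reaction energy of the methoxy member by +2.9 kcal/mol and that of the methyl member by +3.7 kcal/mol; with its sign, the difference is -3.2 kcal/mol before and -2.4 kcal/mol after the change, 0.8 kcal/mol apart.

The count for this class covers 132 pairs built from 150 reactions: a pair's difference changes by a median of 0.6 kcal/mol, against 4.3 kcal/mol for a reaction energy alone, both as sizes; in eight pairs out of ten the change is 1.1 kcal/mol or less; a lower member is named at B3LYP-D3(BJ)/def2-SVP in 92 pairs; at B3LYP-D3(BJ)/def2-TZVP that member stays lower in 80, gives way in none, and the call is too close in 12; this pair was itself counted.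

On a further pair from this class, the difference at B3LYP-D3(BJ)/def2-SVP serves as the estimate at B3LYP-D3(BJ)/def2-TZVP, to within 1.1 kcal/mol eight times out of ten; the ranking is kept in 80 of 92 ranked pairs; the 0.6 kcal/mol of a difference compares with 4.3 kcal/mol for a reaction energy on its own: at least double; the accuracy of either level is not what these counts test.

For this pair the rule is off by 0.8 kcal/mol, a miss within the 1.1 kcal/mol that covers eight pairs in ten; the ranking is the same both times: the methyl member lies lower at B3LYP-D3(BJ)/def2-SVP and at B3LYP-D3(BJ)/def2-TZVP.

How often such an estimate holds was counted on some computed cases of the class; for further cases it may hold less often.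

With the geometries unchanged, a better level, ωB97M-V/def2-TZVP, gives reaction energies of -36.6 kcal/mol for the methoxy member and -38.8 kcal/mol for the methyl member.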